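`COc1ccc([N:9]=[N+:8]=[N-:7])cc1.N#C/[CH:4]=[CH:1]\C#N`

Start with what stays the same in both reactions: the alkene `N#C/[CH:4]=[CH:1]\C#N`, with one cyano group on each of its two carbons, C1 and C4, and the azide chain N9, N8, N7 that adds across it. Drawn for the 4-methoxyphenyl member, the reaction is `COc1ccc([N:9]=[N+:8]=[N-:7])cc1.N#C/[CH:4]=[CH:1]\C#N>>COc1ccc([N:9]2[N:8]=[N:7][C@H:1](C#N)[C@@H:4]2C#N)cc1`. Two bonds form, N9-C4 and N7-C1, and the product carries a five-membered ring of N9, N8, N7, C1 and C4. Along the way C4-C1 drops to a single bond, and N9-N8 drops to a single bond too.

The one thing changed is the aryl group on N9: 4-methoxyphenyl in `COc1ccc(N=[N+]=[N-])cc1`, 3-nitrophenyl in `[N-]=[N+]=Nc1cccc([N+](=O)[O-])c1`. That group sits directly on a reacting atom, one that takes a new bond. Nothing on the alkene changes. A synthetic chemist has three questions here. How high is the barrier in each member? What happens at each new bond at the transition state? Where does each reaction end?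

Take the barrier. What follows is electronic energy at ωB97M-V/def2-TZVP on geometries from B3LYP-D3(BJ)/def2-SVP in the gas phase, with each barrier counted from the separated molecules, wherever nothing else is named. In the calculation, from the 4-methoxyphenyl member to the 3-nitrophenyl member the barrier in electronic energy above the separated molecules at ωB97M-V/def2-TZVP//B3LYP-D3(BJ)/def2-SVP in the gas phase goes up by 3.3 kcal/mol, from 16.4 kcal/mol to 19.7 kcal/mol.

On to the transition states. The bond orders are of Wiberg's kind, in the IAO basis and the charges are IAO charges, at B3LYP-D3(BJ)/def2-SVP. The aryl group stands on N9, and the bond to ask about is N9-C4; then comes N7-C1 at the other end of the chain, along with the charges on the atoms these bonds join. The two members are about the same in the share of its change in bond order that N9-C4 has made, the share of its change in bond order that N7-C1 has made, the charge on N9, the charge on C4 and the charge on C1, all at the transition state. As for the position along the path, the transition state is central in both members.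

What of N7, the terminal atom of the azide chain, which takes the bond to C1? The computed charge is -0.13 e on N7 at the transition state of the 4-methoxyphenyl member, beside -0.11 e on N7 at the transition state of the 3-nitrophenyl member.

Now the end of the step, with the five-membered ring closed in both reactions. Here the reaction energy in electronic energy between the separate, relaxed molecules of the two sides at ωB97M-V/def2-TZVP//B3LYP-D3(BJ)/def2-SVP in the gas phase for the 3-nitrophenyl member, -19.5 kcal/mol, is higher than that for the 4-methoxyphenyl member, -20.6 kcal/mol.

The geometry calculation carries its own pair of barriers, and the barrier in electronic energy above the separated molecules at B3LYP-D3(BJ)/def2-SVP in the gas phase for the 3-nitrophenyl member, 15.1 kcal/mol, is higher than that for the 4-methoxyphenyl member, 12.1 kcal/mol.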